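A: Take the drawn reaction first: `CC(=O)[C:2]1=[CH:4][C:1](=O)[C@@H:6]1[Si](C)(C)C>>CC(=O)/[C:2]([CH:4]=[C:1]=O)=[CH:6]/[Si](C)(C)C`. On the left the reactant is a four-membered ring. C1 carries the ring carbonyl oxygen. C2 carries the acetyl group and is double bonded to C4, which holds one hydrogen. C6 holds one hydrogen and the trimethylsilyl group, and it is joined to both C1 and C2.

B: So the acetyl group and the silyl group sit on neighbouring ring atoms?

A: Yes, C2 and C6 are bonded to each other in the ring.

B: And the right-hand side?

A: There the ring is gone. C4 is double bonded to C1, which still has its oxygen, so a ketene unit stands at the end of the chain. C2 keeps the acetyl group and is double bonded to C6, which keeps the silyl group.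

B: Which bonds change, then?

A: C1-C6 breaks. C1-C4 rises to a double bond, and C2-C6 rises to a double bond. C4-C2 drops to a single bond.

As drawn, from left to right, this step is an electrocyclic ring opening of a cyclobutenone to a vinylketene.

B: What would one expect from those structures alone, with no energy in hand?

A: The forecaster reasoned that the barrier would come from the intrinsic cost of breaking a ring bond. It expected the acetyl group on C2 to lower that barrier through conjugation with the developing diene-like system. It thought the silyl group on C6 would help by stabilising the partial bonding at that terminus. The forecaster judged that both benefits would be mild.

B: And the place of the saddle point?

A: The forecaster expected the transition state to come with the breaking bond stretched and the new double bonds still developing, and it judged that position central.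

B: How many stages?

A: The forecaster pictured a single motion in which the cleavage and the reorganisation of the other bonds would run together, so it expected one stage.

B: Then let us walk along the path. On what terms?

A: Unless something else is named, an energy here is an electronic energy at B3LYP-D3(BJ)/def2-SVP in the gas phase, and a barrier is counted from the minimum at the reactant end of the path. The bond orders are of Wiberg's kind, in the IAO basis.

B: Which bond is the one to follow?

A: C1-C6, the bond that breaks.

B: Where does it stand near the start of the stretch in which the bonds change?

A: At 2% of the stretch of the path in which the bonds change the electronic energy at B3LYP-D3(BJ)/def2-SVP in the gas phase is 8.2 kcal/mol above the minimum at the reactant end of the path, with C1-C6 at 1.63 Å (bond order 0.88).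

B: Where on that stretch does the top of the climb lie?

A: The transition state lies at 53% of the stretch of the path in which the bonds change. As for the position of the saddle point, the blind forecast that the transition state would be central holds: judged by how far the bond changes have come, the transition state is central.

B: And how high is it?

A: The calculation gives a barrier in electronic energy above the minimum at the reactant end of the path at B3LYP-D3(BJ)/def2-SVP in the gas phase that comes to 23.3 kcal/mol. Beside it stands a barrier in electronic energy above the minimum at the reactant end of the path at ωB97M-V/def2-TZVP//B3LYP-D3(BJ)/def2-SVP in the gas phase that comes to 25.3 kcal/mol. On the height, the blind forecast of 26.0 kcal/mol for the barrier in electronic energy above the minimum at the reactant end of the path at B3LYP-D3(BJ)/def2-SVP in the gas phase was 2.7 kcal/mol too high.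

B: And the number of stages?

A: The blind forecast that the path would run in one stage holds: the path runs in one stage.

B: Beyond the saddle point, what is there to look at?

A: The same breaking bond, with the energy beside it. At 97% of the stretch of the path in which the bonds change the electronic energy at B3LYP-D3(BJ)/def2-SVP in the gas phase is 12.4 kcal/mol above the minimum at the reactant end of the path, with C1-C6 at 2.53 Å (bond order 0.10). The point at 97% of that stretch is not the path's end: its energy stands 13.0 kcal/mol above the minimum at the product end of the path. The step comes with a reaction energy of -0.6 kcal/mol in electronic energy between the minima at the two ends of the path at B3LYP-D3(BJ)/def2-SVP in the gas phase.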